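On the reacting atoms of `C[N+:6](=[CH2:9])[N-:3]C(=O)C(F)(F)F.CCOC[C:4]#[CH:1]>>CCOC[C:4]1=[CH:1][N:3](C(=O)C(F)(F)F)[N:6](C)[CH2:9]1` the drawing places a trifluoroacetyl group at N3, a methyl group at N6, an ethoxymethyl group at C4 and a hydrogen at C1, while C9 is a methylene end with two hydrogens. As drawn, from left to right, this step is a 1,3-dipolar cycloaddition of an azomethine imine to an alkyne. In `[CH2:9]=[N+:6](C)[N-:3]C(=O)C(F)(F)F` the two nitrogens are bonded to each other. N6 bears the formal positive charge and is double-bonded to C9; N3 bears the formal negative charge and is joined to the carbonyl carbon of the trifluoroacetyl group. The atoms C9, N6 and N3 make up a chain, and its two ends, C9 and N3, are the atoms that take up new bonds. In `[CH:1]#[C:4]COCC` C4 and C1 are the two carbons of the triple bond, and C1 is the terminal carbon. The ether oxygen is separated from C4 by one methylene carbon. Two bonds form: C9-C4 joins the methylene end of the chain to the substituted alkyne carbon, and N3-C1 joins the acylated nitrogen to the alkyne carbon that bears hydrogen. C9-N6 drops to a single bond, and C4-C1 drops to a double bond. What is new in the product `CCOCC1=CN(C(=O)C(F)(F)F)N(C)C1` is a five-membered ring holding both nitrogens and three carbons, and this molecule carries no formal charge. The geometries come from B3LYP-D3(BJ)/def2-SVP; the barriers, electronic energies in the gas phase, count from the separated molecules. Between B3LYP/def2-SVP and B3LYP-D3(BJ)/def2-SVP this step's barrier moves by -9.0 kcal/mol: from 14.3 kcal/mol to 5.3 kcal/mol. In its class the 392 steps computed alike have a median move of -8.6 kcal/mol; eight of ten are found in the span from -10.1 kcal/mol to -7.3 kcal/mol: this step lies inside that span. The rule to carry over to a next step of this class computed alike: barrier at B3LYP/def2-SVP plus the class's median gives the barrier at B3LYP-D3(BJ)/def2-SVP, within 1.5 kcal/mol for eight of ten or more of the steps counted. With nothing added this step's barriers at B3LYP/def2-SVP and at B3LYP-D3(BJ)/def2-SVP lie 9.0 kcal/mol apart; counting the median in, the sum is 5.7 kcal/mol, the distance 0.4 kcal/mol: within the allowance. This step belongs to the 392 steps counted.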